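Two bonds have to be made in `CO/[CH:4]=[CH:6]\[CH:5]=[CH2:7].O=[N+]([O-])[CH:1]=[CH2:3]>>CO[C@H:4]1[CH:6]=[CH:5][CH2:7][C@H:1]([N+](=O)[O-])[CH2:3]1`: C7-C1 and C4-C3. As drawn, from left to right, this step is a Diels-Alder reaction. The four-carbon partner is a methoxybutadiene, its chain running C4, C6, C5, C7. C4 bears the methoxy group and one hydrogen, and C7 is a methylene end; as drawn, the methoxy group and C5 lie on the same side of the C6-C4 double bond. The two-carbon partner is nitroethene, in which C1 bears the nitro group, drawn with a formal plus charge on nitrogen and a formal minus charge on one oxygen, and C3 is a methylene end. Of the drawn double bonds, C7-C5, C6-C4 and C1-C3 each drop to a single bond, and C5-C6 rises to a double bond. At the saddle point the reacting atoms form a ring of six atoms, endo with the nitro group as the reference group. The product carries a new six-membered carbon ring with its double bond at C5-C6: C4 now bears the methoxy group and the new bond to C3, C1 bears the nitro group and the new bond to C7, and both are drawn as stereocentres. B3LYP-D3(BJ)/def2-SVP for energies, geometries and harmonic frequencies alike, ideal gases at 298.15 K and 1 atm each; in this class two molecules meet at the saddle point, and barriers count from the separated molecules. Three terms lead from the electronic barrier to the free energy of activation: zero-point energy, thermal enthalpy, and minus the temperature times the entropy, each as a change. For this step the calculation gives 11.7 kcal/mol in electronic energy and 28.1 kcal/mol in free energy: its correction is +16.4 kcal/mol. The entropy term alone comes to +15.4 kcal/mol: at the saddle point two molecules move as one unit, and free motion has turned into vibration. 3,917 steps counted for the class: a median correction of +15.0 kcal/mol, four in five between +14.2 kcal/mol and +15.8 kcal/mol; this step's correction lies over that range. The rule to carry over: electronic barrier plus 15.0 kcal/mol gives the barrier in free energy, within 0.8 kcal/mol for at least four in five counted steps. Here: 26.7 kcal/mol by the sum, 28.1 kcal/mol by the calculation: 1.4 kcal/mol apart, outside the margin. B3LYP-D3(BJ)/def2-SVP puts this step's electronic barrier too low: on the same geometries ωB97M-V/def2-TZVP gives 18.8 kcal/mol.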